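The forecaster thought of one thing on seeing `c1c(ccc(-n2nnnc2)c1)C(=O)/[CH:1]=[CH:5]/c1ccc(cc1)[N+]([O-])=O.[cH:4]1[cH:8][cH:6]o[cH:3]1>>O=C(c1ccc(-n2nnnc2)cc1)[C@H:1]1[C@@H:5]([C@H:3]2O[C@@H:6]1[CH:8]=[CH:4]2)c1ccc(cc1)[N+](=O)[O-]`: the two new bonds should not form equally fast. This is a Diels-Alder reaction. The drawn structures fix what has to change. The substrate carries the ketone on C1 and the nitrophenyl group on C5, and the furan reacts at C3 and C6, its two carbons next to the oxygen. Two bonds form, C5-C3 and C1-C6. C1-C5, C3-C4 and C8-C6 each drop to a single bond, and C4-C8 rises to a double bond. In the product the furan oxygen bridges C3 and C6.

The forecaster reasoned that the aryl ketone would draw electron density from the alkene and make C5 the electrophilic end. It reasoned that the tetrazolyl ring on that aryl group would add an inductive pull of its own. The forecaster expected C3 of the electron-rich furan to attack C5, with charge gathering on C1 and the carbonyl oxygen. The forecaster argued that the nitrophenyl group on C5 could stabilize negative charge at that carbon and so oppose this polarization. That opposition should moderate the difference between the two bonds without reversing it. C5-C3 should therefore be clearly shorter than C1-C6 at the transition state.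

The forecaster judged the barrier to be a balance of costs and gains. The furan would have to give up the stabilization of its ring. The alkene would lose conjugation with both the carbonyl and the aryl ring. The forecaster assumed a further cost from the two substituents on the alkene. The two acceptor groups should lower the empty orbital of the alkene. Dispersion attraction between the rings should lower the electronic energy of the transition state. The forecaster concluded with one value for the barrier and one length for each new bond.

Both geometries and energies come from OrbMol v2 (a neural network potential). The potential imitates ωB97M-V with def2-TZVPD. A small network taught on similar steps at the potential's target DFT level corrected geometries and energies alike. The scale is gas-phase electronic energy, from the separated molecules. For this step the calculation arrives at a barrier of 17.2 kcal/mol. The blind guess of 19.0 kcal/mol for the barrier turned out 1.8 kcal/mol too high. The step also has a reaction energy that comes to -10.7 kcal/mol between the isolated, relaxed molecules of both sides. The optimised product has C5-C3 of length 1.57 Å at the path's product end and C1-C6 at 1.57 Å at the end of the path. The path was traced from one starting conformer.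

GFN2-xTB provided the Wiberg bond orders and the charges. The furan ring shows a bond order of 1.27 for C3-C4 in the transition structure, a bond order of 1.57 for C4-C8 and a bond order of 1.30 for C8-C6. The double bond of the substrate shows a bond order of 1.37 for C1-C5. Then comes the bond from C5 to C3, with a bond order of 0.40 for C5-C3 and C5-C3 at 2.04 Å at the transition state. The guess of 2.08 Å for C5-C3 proved 0.04 Å too long. The other new bond has a bond order of 0.33 for C1-C6 and C1-C6 at 2.16 Å at the saddle. The forecast of 2.35 Å for C1-C6 came out 0.19 Å too long. The carbonyl group on the alkene lies away from the diene (exo), and the other approach is not told here.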